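What happens to these two molecules in this step, and how high is its barrier?

Take the groups on the reacting atoms straight from the reaction as drawn: `CC(=O)[N-:9][N+:4](C)=[CH2:2].CNC(=O)[CH:1]=[CH2:5]>>CNC(=O)[C@@H:1]1[CH2:2][N:4](C)[N:9](C(C)=O)[CH2:5]1`.

As drawn, from left to right, this step is a 1,3-dipolar cycloaddition of an azomethine imine to an alkene.

The azomethine imine `[CH2:2]=[N+:4](C)[N-:9]C(C)=O` is a chain of three atoms, C2, N4 and N9. C2 is a methylene end: it has two hydrogens and a double bond to N4. N4 carries the formal positive charge and a methyl group. N9 carries the formal negative charge and an acetyl group, so the carbonyl carbon of that group stands directly on the negatively charged nitrogen.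

The alkene `[CH2:5]=[CH:1]C(=O)NC` has its double bond between C1 and C5. C5 is a methylene end as well, with two hydrogens. C1 has one hydrogen and the carbonyl carbon of an amide group, and the nitrogen of that amide has one hydrogen and one methyl group.

Two bonds form. C2-C1 forms, joining the methylene end of the azomethine imine to the alkene carbon that bears the amide group. N9-C5 forms, joining the acetyl-bearing nitrogen to the methylene end of the alkene. In the same step, C2-N4 drops to a single bond and C1-C5 drops to a single bond.

What is new in `CNC(=O)[C@@H:1]1[CH2:2][N:4](C)[N:9](C(C)=O)[CH2:5]1` is a five-membered ring with two adjacent nitrogens, closed by those two new bonds. C1 is now a stereocentre bearing the amide group and one hydrogen, N4 bears the methyl group, N9 bears the acetyl group, and neither nitrogen has a formal charge.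

Counted from the complex of the two partners: electronic energies, gas phase, geometries from B3LYP-D3(BJ)/def2-SVP throughout.

A complex of the two molecules lies 5.3 kcal/mol below them at B3LYP-D3(BJ)/def2-SVP, and the saddle point 0.8 kcal/mol below them: counted from the separated molecules the barrier would be negative, so the barriers here count from the complex.

One caution: in a basis of this size each partner borrows the other's basis functions once the two are close, which lowers the complex and the transition state by a few kcal/mol against the separated molecules (basis-set superposition).

From B3LYP-D3(BJ)/def2-SVP to B3LYP-D3(BJ)/def2-TZVP this step's barrier goes from 4.5 kcal/mol to 7.0 kcal/mol: by +2.5 kcal/mol.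

Of its class 133 steps are computed alike: for them that move has a median of +2.3 kcal/mol, and eight of ten lie between +1.6 kcal/mol and +2.9 kcal/mol: this step lies inside that span.

Add the class's median to a barrier at B3LYP-D3(BJ)/def2-SVP: in eight of ten or more of these steps the sum lay within 0.7 kcal/mol of the barrier at B3LYP-D3(BJ)/def2-TZVP; on a next step of the class allow for as much.

For this step too the sum came within the allowance: 6.8 kcal/mol, 0.2 kcal/mol from its barrier at B3LYP-D3(BJ)/def2-TZVP; with nothing added the two barriers lie 2.5 kcal/mol apart; this step is itself among the 133 steps counted.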